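Reading `CC[C@H:6]1[C:5](=O)[CH:7]=[C:2]1Cl` atom by atom. C6 carries the ethyl group and one hydrogen, and it is the stereocentre of the molecule. C2 carries the chlorine, and its partner in the ring double bond is C7, which carries one hydrogen. C5 is the carbonyl carbon, with its oxygen as the one substituent outside the ring. Going round the ring: C6 to C5, C5 to C7, C7 to C2, C2 back to C6. So the ethyl-bearing carbon has the carbonyl carbon on one side and the chlorine-bearing carbon on the other. The whole molecule is a ketone with a four-membered all-carbon ring that holds one carbon-carbon double bond. There is no partner here: one molecule goes in and one comes out.

The reaction as drawn is `CC[C@H:6]1[C:5](=O)[CH:7]=[C:2]1Cl>>CC/[CH:6]=[C:2](\Cl)[CH:7]=[C:5]=O`. C5-C6 breaks, and that opens the ring. C5-C7 rises to a double bond. C2-C6 rises to a double bond. C7-C2 drops to a single bond.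

The product `CC/[CH:6]=[C:2](\Cl)[CH:7]=[C:5]=O` is an open-chain ketene. C5 keeps its oxygen and is now the ketene carbon at the end of the chain, between that oxygen and C7. C7 keeps its hydrogen and links the ketene unit to C2. C2 keeps the chlorine. C6 keeps the ethyl group and its hydrogen, and it is no longer a stereocentre. As drawn, the ethyl group and the chlorine stand on the same side of the carbon-carbon double bond at C6.

This reaction's class has a card, which rests on 35 reactions of our own computing; each is, as drawn, an electrocyclic ring opening of a cyclobutenone to a vinylketene, and has a path that joins its two ends; all of them lie outside the larger kinds of reactant in this class, and have an alkyl group as their varied group. A barrier counts from the minimum at the reactant end of the path; all energies are electronic, at ωB97M-V/def2-TZVP//B3LYP-D3(BJ)/def2-SVP in the gas phase. The card's barriers have a median of 31.8 kcal/mol; eight of ten lie between 25.5 kcal/mol and 37.3 kcal/mol. The card's test on itself: each member is left out in turn and given the median of the others; the mean absolute error is 3.9 kcal/mol, and 34% of the estimates lie within two kcal/mol. For this reaction the estimate, the median of the other members, is 32.0 kcal/mol. The calculation gives a barrier of 26.2 kcal/mol. That lies inside the span of the card's middle eight tenths. The estimate came out 5.8 kcal/mol too high, a miss larger than the card's mean error of 3.9 kcal/mol. At the saddle point, C5-C6: between 2.10 Å and 2.17 Å in eight of ten of the card's reactions, 2.12 Å by the card's estimate, 2.10 Å in the calculation. As judged by how far its bonds have changed, the saddle point is central.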